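What sits at the reacting atoms comes straight off the drawing, `C[C:6]#[N+:8][N-:1][C:7](c1cc(F)cc(F)c1)=[O:9]>>C[c:6]1[n:8][n:1][c:7](-c2cc(F)cc(F)c2)[o:9]1`. As drawn, from left to right, this step is a ring closure of an N-acyl nitrile imine to a 1,3,4-oxadiazole. C6 carries a methyl group and is triple-bonded to N8, which bears the formal plus charge. N1, next along the chain, bears the formal minus charge and is joined by a single bond to C7. C7 is a carbonyl carbon: O9 is double-bonded to it, and its other substituent is a phenyl ring with two fluorine atoms, each meta to the ring carbon attached to C7. In the reactant the five atoms make an open chain, C6, N8, N1, C7, O9, with C6 and O9 at its two ends. In the product those ends are bonded: C6-O9 forms, and it is the one new bond of the step. That closes a five-membered ring of two carbons, two adjacent nitrogens and one oxygen. Written with alternating double bonds, the product has C7-O9 dropped to a single bond and N1-C7 risen to a double bond, while C6-N8, triple in the reactant, is double. The formal charges on N8 and N1 are gone in the product. Every barrier is taken from the reactant at its lowest located minimum; the structures are the gas-phase ones throughout, and a solvent model is laid on them in single-point calculations; the barriers told here are electronic energies, all at B3LYP-D3(BJ)/def2-SVP. In the gas phase this step's barrier is 7.2 kcal/mol; in a conductor-like polarizable continuum model of acetonitrile it is 8.8 kcal/mol; that makes a shift of +1.6 kcal/mol. Taking the 134 counted steps of the class together, the shifts centre on a median of +1.5 kcal/mol, with eight of ten inside +0.6 kcal/mol to +1.9 kcal/mol; this step, itself counted, lies within that span. Where a further step of this class comes in, to get the barrier in the conductor-like model of acetonitrile, add 1.5 kcal/mol to the one in the gas phase; the margin on that is 0.9 kcal/mol, the span's greatest distance from the median; that margin is on the change of medium alone; the margin of this class is larger than half of its median shift (0.9 kcal/mol against 1.5 kcal/mol): in eight of ten counted steps the barrier shifts the same way, by +0.6 kcal/mol at one end and +1.9 kcal/mol at the other. For the step at hand, 7.2 kcal/mol plus 1.5 kcal/mol gives 8.7 kcal/mol; in the conductor-like model of acetonitrile the calculation finds 8.8 kcal/mol, a distance of 0.1 kcal/mol, inside the margin; without the 1.5 kcal/mol of the rule the gap is 1.6 kcal/mol.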